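Picture yourself in the forecaster's seat. What could it see? It had the reactant `C=[C:7](C(=O)O)[C:3](=[O:2])[N:9](C)O`, the two products `[O+:2]#[C-:3]` and `C=[C:7](C(=O)O)[N:9](C)O`, and the list of bonds that change. It saw no number of the calculation.

Read the structures with me. In the reactant C3 is bonded to C7, to N9 and to O2, and N9 carries a methyl group and a hydroxyl group. C7 carries a methylene end and a carboxylic acid group. In the product N9-C7 is a new bond. C3-C7 breaks, and N9-C3 breaks too. The three reacting atoms C3, C7 and N9 make a ring of three atoms at the transition state.

How did the forecaster get to a barrier? The forecaster reasoned that the amide linkage is strong and that its delocalisation would be paid for in advance of any compensation. It reasoned that the new bond would have to be made at a trigonal carbon conjugated with the acid group. The forecaster thought that the departing carbon would have to rehybridise to the linear carbon of carbon monoxide. The substituents on nitrogen and the acid group were expected to help only slightly. The forecaster pictured a bridged arrangement in which nitrogen would be partly bonded to two carbons at once. The forecaster concluded that the barrier should be very high.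

And the geometry? The forecaster expected the amide bond to be substantially stretched and the new bond to nitrogen to be only partly made. The forecaster judged the transition state to be central, because it thought that breaking and making would both be advanced and neither complete.

Now to what the calculation gives. For the geometry at the saddle point it gives lengths of 1.81 Å for N9-C7 and 1.82 Å for C3-C7 and 1.58 Å for N9-C3 at the transition state. A word on definitions for what comes next: bond orders are Wiberg bond orders in the IAO basis and charges are IAO charges, at B3LYP-D3(BJ)/def2-SVP on the data set's geometries. On how far each bond has changed: N9-C7 stands at 50% of its change in bond order at the transition state, and C3-C7 stands at 43% of its change in bond order. For the amide bond, N9-C3 stands at 26% of its change in bond order. Across the set, on average the three forming and breaking bonds stand at 40% of their change in bond order. The calculation also gives a synchronicity of 0.83 at the transition state.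

How high is the barrier? The convention comes ahead of the energies: unless something else is named, an energy here is an electronic energy at B3LYP-D3/TZVP in the gas phase, and a barrier is counted from the reactant as the data set optimised it on its own. The saddle point and the energies, at B3LYP-D3/TZVP, come from the RGD1 data set, which assigned the saddle point to this reaction with a trained classifier and reports no path followed from it at a DFT level; ours, on the data set's geometries, are the bond orders and charges, at B3LYP-D3(BJ)/def2-SVP. The calculation gives a barrier in electronic energy at B3LYP-D3/TZVP in the gas phase (above the reactant as the data set optimised it on its own) that comes to 96.9 kcal/mol. Between the two sides it gives a 19.4 kcal/mol reaction energy in electronic energy at B3LYP-D3/TZVP in the gas phase (between the molecules of the two sides, each as the data set optimised it on its own). For the back reaction it gives a 77.5 kcal/mol reverse barrier in electronic energy at B3LYP-D3/TZVP in the gas phase (above the separate products, each as the data set optimised it on its own).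

Now the verdicts, item by item. On the barrier: the blind forecast of 66.0 kcal/mol for the barrier in electronic energy at B3LYP-D3/TZVP in the gas phase (above the reactant as the data set optimised it on its own) came out 30.9 kcal/mol too low. On the new bond: the blind forecast of 1.95 Å for N9-C7 at the transition state came out 0.14 Å too long, which counts as a hit. On the amide bond: the forecast of 1.85 Å for N9-C3 came out 0.27 Å too long. On the position of the transition state: the blind forecast that the transition state would be central does not hold: this is an early transition state.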